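Start with what sits at the reacting atoms in `C=C[C:9]#[N+:8][O-:5].C[C:2]1=[CH:3]C1>>C=C[C:9]1=[N:8][O:5][C@@H:3]2C[C@:2]12C`. As drawn, from left to right, this step is a 1,3-dipolar cycloaddition of a nitrile oxide to an alkene. On the left, C9 of `C=C[C:9]#[N+:8][O-:5]` carries a vinyl group and is triply bonded to N8, which bears the formal plus charge; O5, on N8, bears the formal minus charge. In `C[C:2]1=[CH:3]C1`, C2 and C3 are the double-bonded pair of a three-membered ring closed by a methylene group; C2 carries a methyl group and C3 one hydrogen. C9-C2 forms, O5-C3 forms, C2-C3 drops to a single bond, and C9-N8 is a double bond in `C=C[C:9]1=[N:8][O:5][C@@H:3]2C[C@:2]12C`. That product has a five-membered ring of C9, N8, O5, C3 and C2, fused at C2-C3 to the three-membered ring, with C2 and C3 as stereocentres. Every structure stays as optimised in the gas phase; a solvent model changes the energy alone; every barrier here is an electronic energy at B3LYP-D3(BJ)/def2-SVP; each barrier stands above the separated molecules. This step has a barrier of 9.2 kcal/mol in the gas phase and one of 9.8 kcal/mol in a conductor-like polarizable continuum model of toluene, a shift of +0.6 kcal/mol with the change of medium. Among the steps counted for the class, 1,540 in all, this change of medium moves the barrier by +0.9 kcal/mol in the median; +0.5 kcal/mol to +1.5 kcal/mol covers eight of ten steps; this step, itself counted, lies within that span. With a further step of the class in view, to get the barrier in the conductor-like model of toluene, add 0.9 kcal/mol to the one in the gas phase, the margin being 0.6 kcal/mol (so far does the span reach from its median); such a margin leaves the continuum model's own error aside; at 0.6 kcal/mol the margin is over half of the median's 0.9 kcal/mol: the rule says which way the barrier shifts rather than how far. Carried out on this step, the rule gives 9.2 kcal/mol plus 0.9 kcal/mol, that is 10.1 kcal/mol, and the calculation in the conductor-like model of toluene has 9.8 kcal/mol, a distance of 0.3 kcal/mol, inside the margin; with nothing added the gap would be 0.6 kcal/mol.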